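Two bonds have to be made in `FC(F)(F)/[CH:7]=[CH:5]/[CH:9]=[CH2:6].COC(=O)C[CH:4]=[O:3]>>COC(=O)C[C@@H:4]1[CH2:6][CH:9]=[CH:5][C@@H:7](C(F)(F)F)[O:3]1`: C6-C4 and C7-O3. As drawn, from left to right, this step is a hetero-Diels-Alder reaction of a diene with a heterodienophile. Beside these two, C4-O3, C6-C9 and C5-C7 each drop to a single bond, and C9-C5 rises to a double bond.

What ring comes out of this? C4 is joined to C6, C6 to C9, C9 to C5, C5 to C7, C7 to O3, and O3 to C4, so a ring of six atoms closes. The ring holds one double bond, C9-C5. C7 carries the trifluoromethyl group, and C4 carries the side chain with the ester group.

What shape does the transition state take? In the calculation the reacting atoms form a ring of six atoms at the saddle point, and the shape is exo.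

How high does that saddle point stand? One saddle point can be quoted by several numbers, all correct, each belonging to one kind of energy. In what comes, the level is ωB97M-V/def2-TZVP//B3LYP-D3(BJ)/def2-SVP in the gas phase, the energies are given in electronic energy and a barrier is counted from the separated molecules, unless something else is named. The bare electronic energy of the saddle point gives a 24.7 kcal/mol barrier at ωB97M-V/def2-TZVP//B3LYP-D3(BJ)/def2-SVP in the gas phase, in electronic energy, above the separated molecules.

What does zero-point energy do to this number? With that term included, the step carries a 27.3 kcal/mol barrier at ωB97M-V/def2-TZVP//B3LYP-D3(BJ)/def2-SVP in the gas phase, in electronic energy with zero-point energy, above the separated molecules.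

And where does the enthalpy stand? Here the step shows a 26.1 kcal/mol barrier at ωB97M-V/def2-TZVP//B3LYP-D3(BJ)/def2-SVP in the gas phase, in enthalpy, above the separated molecules.

And the free energy of activation? It is the gap between the saddle point and the starting molecules that enters the rate constant of a step. The step now carries a 42.3 kcal/mol barrier at ωB97M-V/def2-TZVP//B3LYP-D3(BJ)/def2-SVP in the gas phase, in free energy (harmonic, 1 atm), above the separated molecules. Going from electronic energy to free energy (harmonic, 1 atm) at B3LYP-D3(BJ)/def2-SVP in the gas phase raises the barrier, counted from the separated molecules, by 17.6 kcal/mol.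

How does the treatment of the low modes enter? With that treatment, the step shows a 42.7 kcal/mol barrier at ωB97M-V/def2-TZVP//B3LYP-D3(BJ)/def2-SVP in the gas phase, in free energy (low modes after Grimme, 1 atm), above the separated molecules.

And the standard state? Two further numbers belong here: a 40.4 kcal/mol barrier at ωB97M-V/def2-TZVP//B3LYP-D3(BJ)/def2-SVP in the gas phase, in free energy (harmonic, 1 M), above the separated molecules and a 40.8 kcal/mol barrier at ωB97M-V/def2-TZVP//B3LYP-D3(BJ)/def2-SVP in the gas phase, in free energy (low modes after Grimme, 1 M), above the separated molecules.

Where does the step lead, once the ring has closed? The step has a reaction energy of -23.3 kcal/mol at B3LYP-D3(BJ)/def2-SVP in the gas phase, in electronic energy, between the minima at the two ends of the path. The calculation gives a reaction energy of -26.4 kcal/mol at ωB97M-V/def2-TZVP//B3LYP-D3(BJ)/def2-SVP in the gas phase, in electronic energy, between the minima at the two ends of the path.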